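How high is the barrier for this step, `c1coc(/[C:9]([CH3:6])=[CH:8]/[CH:1]=[O:7])c1>>c1coc([C:9](=[CH2:6])/[CH:8]=[CH:1]\[OH:7])c1`, and how much does that number differ from one level of theory to another?

Let us begin with the bonds that have to be made and broken. H6-O7 has to form and H6-C6 has to break: the hydrogen H6 travels from the methyl carbon C6 to the carbonyl oxygen O7. Around it the chain changes as drawn. C6-C9 rises to a double bond and C8-C1 rises to a double bond, while C9-C8 drops to a single bond and C1-O7 drops to a single bond. The five-membered ring on C9 is drawn alike on both sides.

As drawn, from left to right, this step is a [1,5] sigmatropic shift of hydrogen from a methyl group, cis to the carbonyl group, to the oxygen of an enone or enal, giving a dienol.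

The saddle point of this shift and the minima on both sides were optimised at B3LYP-D3(BJ)/def2-SVP in the gas phase, and each other level here is a single point on those geometries. Two questions are open. How high does the saddle point lie above the reactant? And how far apart do the values at the other levels stand?

What follows is electronic energy at B3LYP-D3(BJ)/def2-SVP in the gas phase, with each barrier counted from the reactant at its lowest located minimum, wherever nothing else is named. For the passage of H6 from C6 to O7, the calculation finds a 27.8 kcal/mol barrier at B3LYP-D3(BJ)/def2-SVP in the gas phase, in electronic energy, above the reactant at its lowest located minimum. The step from the enal to the dienol carries a 12.6 kcal/mol reaction energy at B3LYP-D3(BJ)/def2-SVP in the gas phase, in electronic energy, between the reactant and the product, each at its lowest located minimum.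

Now the same functional with two other basis sets. Take B3LYP-D3(BJ)/6-31G(d) first. The single points there give a 31.3 kcal/mol barrier at B3LYP-D3(BJ)/6-31G(d)//B3LYP-D3(BJ)/def2-SVP in the gas phase, in electronic energy, above the reactant at its lowest located minimum. For the step as a whole they give a 17.1 kcal/mol reaction energy at B3LYP-D3(BJ)/6-31G(d)//B3LYP-D3(BJ)/def2-SVP in the gas phase, in electronic energy, between the reactant and the product, each at its lowest located minimum. With B3LYP-D3(BJ)/def2-SVP as the reference, B3LYP-D3(BJ)/6-31G(d)//B3LYP-D3(BJ)/def2-SVP gives a barrier, counted from the reactant at its lowest located minimum, that is 3.5 kcal/mol higher, in electronic energy in the gas phase.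

Then comes B3LYP-D3(BJ)/def2-TZVP. Here the saddle point stands at a 28.5 kcal/mol barrier at B3LYP-D3(BJ)/def2-TZVP//B3LYP-D3(BJ)/def2-SVP in the gas phase, in electronic energy, above the reactant at its lowest located minimum. The enal and the dienol are separated by a 12.3 kcal/mol reaction energy at B3LYP-D3(BJ)/def2-TZVP//B3LYP-D3(BJ)/def2-SVP in the gas phase, in electronic energy, between the reactant and the product, each at its lowest located minimum. With B3LYP-D3(BJ)/def2-SVP as the reference, B3LYP-D3(BJ)/def2-TZVP//B3LYP-D3(BJ)/def2-SVP moves the barrier, counted from the reactant at its lowest located minimum, by no more than 0.7 kcal/mol, in electronic energy in the gas phase: the two values count as about the same.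

Next we change the functional and keep that basis set, with PBE0-D3(BJ)/def2-TZVP. These single points yield a 26.2 kcal/mol barrier at PBE0-D3(BJ)/def2-TZVP//B3LYP-D3(BJ)/def2-SVP in the gas phase, in electronic energy, above the reactant at its lowest located minimum. The step itself comes out with a 12.0 kcal/mol reaction energy at PBE0-D3(BJ)/def2-TZVP//B3LYP-D3(BJ)/def2-SVP in the gas phase, in electronic energy, between the reactant and the product, each at its lowest located minimum. With B3LYP-D3(BJ)/def2-SVP as the reference, PBE0-D3(BJ)/def2-TZVP//B3LYP-D3(BJ)/def2-SVP gives a barrier, counted from the reactant at its lowest located minimum, that is 1.6 kcal/mol lower, in electronic energy in the gas phase.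

A third functional remains, in two basis sets, and we start with ωB97X-D/def2-SVP. The hydrogen transfer there has a 29.6 kcal/mol barrier at ωB97X-D/def2-SVP//B3LYP-D3(BJ)/def2-SVP in the gas phase, in electronic energy, above the reactant at its lowest located minimum. Its companion figure for the step is a 12.7 kcal/mol reaction energy at ωB97X-D/def2-SVP//B3LYP-D3(BJ)/def2-SVP in the gas phase, in electronic energy, between the reactant and the product, each at its lowest located minimum. With B3LYP-D3(BJ)/def2-SVP as the reference, ωB97X-D/def2-SVP//B3LYP-D3(BJ)/def2-SVP gives a barrier, counted from the reactant at its lowest located minimum, that is 1.8 kcal/mol higher, in electronic energy in the gas phase.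

On the same geometries the calculation arrives at a 30.3 kcal/mol barrier at ωB97X-D/6-311+G(d,p)//B3LYP-D3(BJ)/def2-SVP in the gas phase, in electronic energy, above the reactant at its lowest located minimum. For the dienol side it arrives at a 12.3 kcal/mol reaction energy at ωB97X-D/6-311+G(d,p)//B3LYP-D3(BJ)/def2-SVP in the gas phase, in electronic energy, between the reactant and the product, each at its lowest located minimum. With B3LYP-D3(BJ)/def2-SVP as the reference, ωB97X-D/6-311+G(d,p)//B3LYP-D3(BJ)/def2-SVP gives a barrier, counted from the reactant at its lowest located minimum, that is 2.5 kcal/mol higher, in electronic energy in the gas phase.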